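Fluorine is the sole substituent at the carbene carbon in this case, and the alkyne carries a different group at each end, a trifluoromethyl group on one and a phenoxy group on the other: `[F:1][C:5][F:9].FC(F)(F)[C:6]#[C:2]Oc1ccccc1>>FC(F)(F)[C:6]1=[C:2](Oc2ccccc2)[C@@:5]1([F:1])[F:9]`. As drawn, from left to right, this step is an addition of a singlet carbene to an alkyne (a cyclopropene forms).

The carbene is `[F:1][C:5][F:9]`: its carbon, C5, bears F1 and F9 and has no other neighbour. The alkyne is `FC(F)(F)[C:6]#[C:2]Oc1ccccc1`. Its two triply bonded carbons are C6 and C2. C6 bears the trifluoromethyl group through a carbon-carbon single bond, and that group holds three fluorine atoms, none of them labelled. C2 bears the oxygen of the phenoxy group, and that oxygen links C2 to an unsubstituted phenyl ring. Each alkyne carbon thus has exactly one substituent, and neither of them bears hydrogen.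

The product is `FC(F)(F)[C:6]1=[C:2](Oc2ccccc2)[C@@:5]1([F:1])[F:9]`. Two bonds form in this step, C5-C6 and C5-C2, and each runs from the carbene carbon to one alkyne carbon. The two ends of the alkyne bear different groups, so these are two distinct bonds: C5-C6 ends at the carbon with the trifluoromethyl group, and C5-C2 ends at the carbon with the oxygen. As drawn, no bond breaks. C6-C2 is drawn triple in the alkyne and double in the product.

The product holds a three-membered ring of carbon atoms. Its members are C5, C6 and C2. In that ring, C5 still bears F1 and F9, and it now has four single bonds, two to fluorine and two to carbon. C6 still bears the trifluoromethyl group, and C2 still bears the phenoxy group. The double bond of the ring therefore has one of these groups at each end, and the carbon with the two fluorine atoms is bonded to both of its carbons. The phenyl ring and the trifluoromethyl group appear unchanged in the product as drawn.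

Energies are electronic, at B3LYP-D3(BJ)/def2-SVP in the gas phase, counted from the complex of the two partners; how far a bond has come means the share made of its change in Wiberg bond order between the path's two ends. This step's barrier is 6.7 kcal/mol and its reaction energy -58.3 kcal/mol. The saddle point in numbers: C5-C6 2.62 Å (bond order 0.26) and C5-C2 2.04 Å (bond order 0.34). 29%: so far, on the mean, the two forming bonds have come at the saddle point; over 207 steps of the class, computed alike, the median is 27%, and the middle eight tenths run from 20% to 36%: this step lies inside that span. Of these steps the half with a reaction energy of -55.8 kcal/mol or under has its saddle points at a median of 25%, the other half at 32%: in this class the bonds have come less far at the saddle points of the more downhill steps; this step is of the more downhill half. Over 167 classes computed alike the classes' saddle points lie at a median of 26% in the most downhill third of the classes, by their median reaction energies (-107.9 kcal/mol to -35.0 kcal/mol), of 39% in the middle third and of 51% in the third at the uphill end (-7.8 kcal/mol to +38.4 kcal/mol); this step's class, at -55.8 kcal/mol, stands in the first third; for related steps textbooks know this direction, the more downhill the earlier the saddle point, as the Hammond postulate. Within 9 points of the median of this step's class: there lie eight of ten or more of its steps, and so much a next step of the class has to allow for; less far the more downhill that next step is.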